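Where do the bonds change in `C1CC1[N+:7](=[CH2:4])[O-:1].C[N:2]=[CH2:5]>>C[N:2]1[CH2:4][N:7](C2CC2)[O:1][CH2:5]1`? In a ring of five reacting atoms at the saddle point: O1, N7, C4, N2 and C5.

The step drawn here, read from left to right, is a 1,3-dipolar cycloaddition of a nitrone to an imine.

What does each molecule bring to that ring? The nitrone `[CH2:4]=[N+:7]([O-:1])C1CC1` brings O1, N7 and C4: N7 carries the formal positive charge, the cyclopropyl group and a double bond to the methylene carbon C4, and O1 carries the formal negative charge. The imine `[CH2:5]=[N:2]C` brings N2, which bears a methyl group, and the methylene carbon C5, joined to N2 by a double bond.

Which bonds change? C4-N2 forms, a new bond from the nitrone's carbon to the imine's nitrogen, and O1-C5 forms, from the nitrone's oxygen to the imine's carbon. C4-N7 drops to a single bond, and N2-C5 drops to a single bond.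

What is new in the product `C[N:2]1[CH2:5][O:1][N:7](C2CC2)[CH2:4]1`? A five-membered ring, in which N7 and N2 each stand neutral with three single bonds.

B3LYP-D3(BJ)/def2-SVP for energies, geometries and harmonic frequencies alike, ideal gases at 298.15 K and 1 atm each; in this class two molecules meet at the saddle point, and barriers count from the separated molecules. Three terms lead from the electronic barrier to the free energy of activation: zero-point energy, thermal enthalpy, and minus the temperature times the entropy, each as a change.

In electronic energy the barrier is 6.7 kcal/mol, in free energy 21.0 kcal/mol: this step's correction comes to +14.3 kcal/mol. By itself the entropy term is +13.1 kcal/mol: two molecules that moved freely are one unit at the saddle point, and that motion is now vibration.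

+15.0 kcal/mol is the median correction over 64 of the class's steps, and +14.4 kcal/mol to +15.8 kcal/mol holds four in five of them; the step told here lies under that range. For a further step of the class: its electronic barrier plus 15.0 kcal/mol, margin 0.8 kcal/mol: enough in at least four of five counted steps. Here: 6.7 kcal/mol plus 15.0 kcal/mol makes 21.7 kcal/mol, against 21.0 kcal/mol computed: 0.7 kcal/mol apart, inside the margin; the margin is the longer of that range's two sides from the median, so a step beyond the end nearer the median can still lie inside it.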